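`CO[B:1](OC)[CH2:4]/[CH:2]=[CH:7]/Cl.FC(F)[CH:9]=[O:3]`

Two methoxy groups sit on B1 and a chlorine atom sits on C7 in the step as drawn, `CO[B:1](OC)[CH2:4]/[CH:2]=[CH:7]/Cl.FC(F)[CH:9]=[O:3]>>CO[B:1](OC)[O:3][C@H:9](C(F)F)[C@@H:7](Cl)[CH:2]=[CH2:4]`. The step drawn here, read from left to right, is an allylboration of an aldehyde.

The left side holds two molecules. One is a dimethyl boronic ester, in which B1 carries the methylene carbon C4 beside its two methoxy groups. C4 is bonded to C2, and C2 is joined by a double bond to C7, which bears one hydrogen besides the chlorine. That double bond is drawn trans, with chlorine and C4 on opposite sides. The other molecule is difluoroacetaldehyde, whose carbonyl carbon C9 bears one hydrogen and a difluoromethyl group and is double-bonded to O3. The right side holds one molecule. Two bonds are new there, C7-C9 and B1-O3, and C4-B1 is gone. C2-C4 rises to a double bond, which makes C4 a terminal methylene carbon. C7-C2 drops to a single bond, and O3-C9 drops to a single bond as well. B1 now has three oxygen neighbours. C7 and C9 are stereocentres in the product, each drawn with a defined configuration, and neither is a stereocentre on the left side.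

A reaction energy is the difference between the separate, relaxed molecules of the two sides; the energies are electronic, in the gas phase; only the level of the energy changes: the geometries are those of B3LYP-D3(BJ)/def2-SVP. The reaction energy of this step is -53.1 kcal/mol at M06-2X/def2-TZVP, -50.6 kcal/mol at ωB97M-V/def2-TZVP; that is a shift of +2.5 kcal/mol. Within the class, over 98 counted steps, the same change of level shifts the reaction energy by +2.6 kcal/mol in the median, by +2.1 kcal/mol to +3.1 kcal/mol in eight of ten; among those counted, this step lies inside that span. With a further step of this class in hand, the class's rule gives its reaction energy at ωB97M-V/def2-TZVP as the one at M06-2X/def2-TZVP plus 2.6 kcal/mol, allowing 0.5 kcal/mol (how far the span above reaches from its median); it is the shift's spread that the margin measures: how near either level comes to the true value is another matter. On this step: -53.1 kcal/mol plus 2.6 kcal/mol gives -50.5 kcal/mol; the calculation at ωB97M-V/def2-TZVP has -50.6 kcal/mol, 0.1 kcal/mol away, inside the margin.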